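`C/[N:7]=[CH:8]/[C:3](C#N)=[C:4](C)[CH3:1]>>C[NH:7]/[CH:8]=[C:3](/C#N)[C:4](C)=[CH2:1]`

`C/[N:7]=[CH:8]/[C:3](C1CCC1)=[C:4](C)[CH3:1]>>C[NH:7]/[CH:8]=[C:3](/C1CCC1)[C:4](C)=[CH2:1]`

One class holds both reactions shown: taken from left to right as drawn, either one is a [1,5] sigmatropic shift of hydrogen from a methyl group, cis to the imine carbon and facing the lone pair of nitrogen, to the nitrogen of a 1-azadiene, giving a dienamine.

The cyano member and the cyclobutyl member share one reacting framework, and the labels N7, C8, C3, C4, C1 and H1 name the corresponding atoms in each. On the left-hand side of each reaction stands an imine: N7 carries a methyl group and is double-bonded to C8, C8 is singly bonded to C3, and C3 is double-bonded to C4. C4 bears two methyl groups, and C1, with H1 on it, is the carbon of one of them. On the right-hand side stands the dienamine. In both members the H1-N7 bond forms and the H1-C1 bond breaks. C1-C4 rises to a double bond, and C3-C8 rises to a double bond. C4-C3 drops to a single bond, and C8-N7 drops to a single bond. The one group that is changed stands on C3: a cyano group in the cyano member, a four-membered carbon ring in the cyclobutyl member. On each side of each reaction this group is attached directly to C3, an atom whose bonds change.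

The four reaction energies are electronic energies, computed for the gas phase; structures are not part of the comparison: reactants and products are those optimised at B3LYP-D3(BJ)/def2-SVP for both levels; one definition serves both members: right-hand side less left-hand side, taken between the reactant and the product, each at its lowest located minimum; lower means more negative or less positive, and a lower member is named only where the two differ by more than 1.0 kcal/mol. The cyano member's reaction energy at B3LYP-D3(BJ)/def2-SVP amounts to 0.0 kcal/mol, the cyclobutyl member's to 1.5 kcal/mol; the two differ by 1.5 kcal/mol, with the cyano member the lower. At ωB97M-V/def2-TZVP the cyano member shows a reaction energy of 0.9 kcal/mol, the cyclobutyl member one of 1.4 kcal/mol; the two differ by 0.5 kcal/mol: too close to call. The difference, the cyclobutyl member's reaction energy less the cyano member's, is what a formal exchange would cost or give: the cyclobutyl member's reaction forwards together with the cyano member's backwards. The step from B3LYP-D3(BJ)/def2-SVP to ωB97M-V/def2-TZVP changes the reaction energy of the cyano member by +0.9 kcal/mol and that of the cyclobutyl member by -0.1 kcal/mol; the difference was +1.5 kcal/mol and becomes +0.5 kcal/mol: a change of 1.0 kcal/mol. For 163 counted pairs from 135 reactions of the class, signs aside, the median is 0.9 kcal/mol for a reaction energy's shift and 0.7 kcal/mol for a difference's change, and 1.6 kcal/mol bounds the change in eight pairs out of ten; 108 pairs can be ranked at B3LYP-D3(BJ)/def2-SVP, and at ωB97M-V/def2-TZVP the ranking is unchanged in 87, reversed in 3 and lost, as too close, in 18; this pair was itself counted for the class. Looking ahead to the next pair of this class, carry the difference at B3LYP-D3(BJ)/def2-SVP over unchanged; eight times out of ten the difference at ωB97M-V/def2-TZVP lies within 1.6 kcal/mol of that; in 87 of the 108 ranked pairs the lower member stays the same; single reaction energies are shifted more, but less than twice as much: 0.9 kcal/mol against 0.7 kcal/mol in the median; agreement between the two settings is counted; the accuracy of either level is a separate matter. In this pair the difference changes by 1.0 kcal/mol, within the rule's 1.6 kcal/mol; and a ranking is possible at B3LYP-D3(BJ)/def2-SVP (the cyano member lower) but not at ωB97M-V/def2-TZVP.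

How often such an estimate holds was counted on some computed cases of the class; for further cases it may hold less often.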